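`CC[N+:4](=[CH2:2])[O-:1].c1cc(C[C:9]#[CH:5])co1>>CC[N:4]1[CH2:2][CH:5]=[C:9](Cc2ccoc2)[O:1]1`

`CC[N+:4](=[CH2:2])[O-:1].FC[C:9]#[CH:5]>>CC[N:4]1[CH2:2][CH:5]=[C:9](CF)[O:1]1`

Each of the two reactions drawn here, read from left to right, is a 1,3-dipolar cycloaddition of a nitrone to an alkyne.

Same in both the 3-furyl member and the fluoro member: the nitrone. Its three-atom unit runs C2, N4, O1. C2 is a bare methylene end, double-bonded to N4; N4 carries an ethyl group and a formal plus charge; O1 is single-bonded to N4 and has a formal minus charge. The partner in each case is a terminal alkyne, with C5 as the end carbon, still bearing its hydrogen, and C9 as the inner carbon, which has a methylene group attached. Two bonds form in both reactions: C2-C5 and O1-C9. Nothing is drawn as breaking. C2-N4 drops to a single bond, and C5-C9, a triple bond in the alkyne, is a double bond in the product.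

The one change sits on that methylene carbon. In the 3-furyl member it carries the 3-furyl group, a furan ring; in the fluoro member it carries a fluorine atom. The group is on neither C5 nor C9: the methylene stands between it and C9. Each product is a five-membered ring running N4, C2, C5, C9, O1 and back to N4, with the ethyl group on N4 and the substituted methylene on C9.

The barriers are told in electronic energy, in the gas phase; the zero of both barriers is the separated molecules; the energies at both levels rest on the geometries optimised at B3LYP-D3(BJ)/def2-SVP; no lower barrier is named where the two lie within 1.0 kcal/mol.

The 3-furyl member's barrier stands at 5.8 kcal/mol and the fluoro member's at 5.3 kcal/mol at B3LYP-D3(BJ)/def2-SVP: 0.5 kcal/mol apart, and so too close to call.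

At ωB97M-V/def2-TZVP, the 3-furyl member has a barrier of 11.3 kcal/mol and the fluoro member one of 10.0 kcal/mol: the two lie 1.3 kcal/mol apart, and the fluoro member has the lower barrier.

From B3LYP-D3(BJ)/def2-SVP to ωB97M-V/def2-TZVP the 3-furyl member's barrier moves by +5.5 kcal/mol and the fluoro member's by +4.7 kcal/mol; with its sign, as the fluoro member's barrier less the 3-furyl member's, the gap reads -0.5 kcal/mol and then -1.3 kcal/mol: a move of 0.8 kcal/mol.

With 258 pairs of 264 reactions of this class counted, the same change of level moves a barrier by 4.9 kcal/mol in the median and a pair's gap by 0.5 kcal/mol, sizes without sign; eight of ten gaps move by 1.0 kcal/mol or less; among the 180 pairs with a called gap at B3LYP-D3(BJ)/def2-SVP the order is the same at ωB97M-V/def2-TZVP for 148, the other way round for 1 and too close to call for 31; this pair is one of those counted.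

With a further pair of the class in view, the estimate of the gap at ωB97M-V/def2-TZVP is the gap at B3LYP-D3(BJ)/def2-SVP, to within 1.0 kcal/mol in eight cases of ten; the barriers themselves move at least twice as far: 4.9 kcal/mol in the median against 0.5 kcal/mol; these numbers are on the change of level alone, not on how true either level is.

Here the gap moves by 0.8 kcal/mol and so lies within the 1.0 kcal/mol that eight of ten keep; the order of the two is too close to call at B3LYP-D3(BJ)/def2-SVP and called at ωB97M-V/def2-TZVP, with the fluoro member the lower.

How often such an estimate holds was counted on some computed cases of the class; for further cases it may hold less often.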